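Across `Fc1ccccc1[C@H:8]([CH:1]=[CH2:6])[O:2][C:9](C(Cl)(Cl)Cl)=[NH:7]>>Fc1ccccc1/[CH:8]=[CH:1]/[CH2:6][NH:7][C:9](C(Cl)(Cl)Cl)=[O:2]` two bonds have to change: N7-C6 forms and O2-C8 breaks. In the reactant, six atoms run as a chain: N7, C9, O2, C8, C1, C6. The two ends of that chain join and its middle bond goes. In the same step, C9-O2 rises to a double bond, N7-C9 drops to a single bond, C8-C1 rises to a double bond and C1-C6 drops to a single bond. C8 carries the fluorinated benzene ring and C9 the trichloromethyl group, on both sides of the arrow.

The step drawn here, read from left to right, is a [3,3]-sigmatropic rearrangement of an allylic imidate to an amide (the Overman type).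

At the saddle point the reacting atoms form a ring of six atoms, in a chair. How high does that point stand above the reactant? And is the answer one number, or does it move with the kind of energy, the level and the medium?

The convention comes before any value: unless something else is named, an energy here is an electronic energy at ωB97M-V/def2-TZVP on geometries from B3LYP-D3(BJ)/def2-SVP in the gas phase, and a barrier is counted from the reactant at its lowest located minimum. On this footing the step has a barrier in electronic energy above the reactant at its lowest located minimum at ωB97M-V/def2-TZVP//B3LYP-D3(BJ)/def2-SVP in the gas phase that comes to 33.1 kcal/mol.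

What happens to that figure as the kind of energy changes? Zero-point energy comes in, and the step shows a barrier in electronic energy with zero-point energy above the reactant at its lowest located minimum at ωB97M-V/def2-TZVP//B3LYP-D3(BJ)/def2-SVP in the gas phase that comes to 31.9 kcal/mol. The next kind brings a barrier in enthalpy above the reactant at its lowest located minimum at ωB97M-V/def2-TZVP//B3LYP-D3(BJ)/def2-SVP in the gas phase that comes to 31.6 kcal/mol. Then the step has a barrier in free energy (harmonic, 1 atm) above the reactant at its lowest located minimum at ωB97M-V/def2-TZVP//B3LYP-D3(BJ)/def2-SVP in the gas phase that comes to 32.6 kcal/mol.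

The treatment of low modes after Grimme places each vibration's entropy between that of a harmonic oscillator and that of a free rotor, nearer the rotor the softer the vibration, while zero-point energy and enthalpy stay harmonic. With that treatment the saddle point stands at a barrier in free energy (low modes after Grimme, 1 atm) above the reactant at its lowest located minimum at ωB97M-V/def2-TZVP//B3LYP-D3(BJ)/def2-SVP in the gas phase that comes to 32.4 kcal/mol.

Does the standard state matter? For the harmonic treatment, the calculation has a barrier in free energy (harmonic, 1 M) above the reactant at its lowest located minimum at ωB97M-V/def2-TZVP//B3LYP-D3(BJ)/def2-SVP in the gas phase that comes to 32.6 kcal/mol. For the treatment after Grimme, the entry is a barrier in free energy (low modes after Grimme, 1 M) above the reactant at its lowest located minimum at ωB97M-V/def2-TZVP//B3LYP-D3(BJ)/def2-SVP in the gas phase that comes to 32.4 kcal/mol.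

Now the geometries stay as they are and the method of the energy changes. On the geometries optimised at B3LYP-D3(BJ)/def2-SVP, the saddle point's and those of the minima on both sides, the barrier in electronic energy above the reactant at its lowest located minimum in the gas phase comes to 27.0 kcal/mol at B3LYP-D3(BJ)/def2-SVP, 26.4 kcal/mol at B3LYP/6-31G(d), 35.1 kcal/mol at ωB97X-D/def2-SVP, 32.4 kcal/mol at ωB97X-D/def2-TZVP and 33.1 kcal/mol at ωB97M-V/def2-TZVP.

How far does each of these stand from the level that made the geometries? Set against B3LYP-D3(BJ)/def2-SVP, B3LYP/6-31G(d)//B3LYP-D3(BJ)/def2-SVP moves the barrier, counted from the reactant at its lowest located minimum, by 0.6 kcal/mol, which counts as about the same, both in electronic energy in the gas phase. Next in the comparison, set against B3LYP-D3(BJ)/def2-SVP, ωB97X-D/def2-SVP//B3LYP-D3(BJ)/def2-SVP raises the barrier, counted from the reactant at its lowest located minimum, by 8.1 kcal/mol, both in electronic energy in the gas phase. Then, set against B3LYP-D3(BJ)/def2-SVP, ωB97X-D/def2-TZVP//B3LYP-D3(BJ)/def2-SVP raises the barrier, counted from the reactant at its lowest located minimum, by 5.4 kcal/mol, both in electronic energy in the gas phase.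

The medium is the remaining question, and the calculation treats it as a continuum in four ways. Going from the gas phase to a conductor-like polarizable continuum model of toluene at B3LYP-D3(BJ)/def2-SVP, in electronic energy, lowers the barrier, counted from the reactant at its lowest located minimum, by 1.9 kcal/mol. With the second model of that solvent, going from the gas phase to the SMD (solvation model based on density) continuum model of toluene at B3LYP-D3(BJ)/def2-SVP, in electronic energy, lowers the barrier, counted from the reactant at its lowest located minimum, by 2.1 kcal/mol. For the other solvent, going from the gas phase to a conductor-like polarizable continuum model of acetonitrile at B3LYP-D3(BJ)/def2-SVP, in electronic energy, lowers the barrier, counted from the reactant at its lowest located minimum, by 3.6 kcal/mol. Its second model completes the set: going from the gas phase to the SMD (solvation model based on density) continuum model of acetonitrile at B3LYP-D3(BJ)/def2-SVP, in electronic energy, lowers the barrier, counted from the reactant at its lowest located minimum, by 3.9 kcal/mol.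

Where does the step lead? The path closes with a -25.6 kcal/mol reaction energy in electronic energy between the minima at the two ends of the path at B3LYP-D3(BJ)/def2-SVP in the gas phase. The step also shows a -20.4 kcal/mol reaction energy in electronic energy between the minima at the two ends of the path at ωB97M-V/def2-TZVP//B3LYP-D3(BJ)/def2-SVP in the gas phase.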